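`CC(C)(C)[C:1]1=[CH:8][C@H:3](C)[S:9](=O)(=O)[CH2:7]1>>CC(C)(C)[C:1](/[CH:8]=[CH:3]/C)=[CH2:7].O=[S:9]=O`

`CC(=O)OC[C:1]1=[CH:8][C@H:3](C)[S:9](=O)(=O)[CH2:7]1>>CC(=O)OC[C:1](/[CH:8]=[CH:3]/C)=[CH2:7].O=[S:9]=O`

Each of the two reactions drawn here, read from left to right, is a cheletropic loss of sulfur dioxide from a 3-sulfolene to a diene.

The single change between the two structures lies on C1: the tert-butyl member carries a tert-butyl group there, and the acetoxymethyl member an acetoxymethyl group, whose methylene carbon is the atom attached to the ring. Everything else is common to both. Each reactant is a five-membered ring of four carbons and one sulfur, and the sulfur bears two oxo groups. Going round the ring, S9 is bonded to C7, a methylene carbon; C7 to C1; C1 by a double bond to C8; C8 to C3; and C3, a stereocentre bearing a methyl group, back to S9. In both members C3-S9 and C7-S9 break, and S9 departs with its two oxygens. In the drawing, C3-C8 rises to a double bond, C1-C7 rises to a double bond, and C8-C1 drops to a single bond. The varied group stands on an atom that holds no bond to sulfur: C1 is next to C7, one of the two carbons that loses its bond to S9, and two bonds from C3. The products are sulfur dioxide and an open-chain diene, with the varied group on the inner carbon C1, C7 as the methylene end and the methyl group on C3 at the other end.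

Each structure is the one optimised at B3LYP-D3(BJ)/def2-SVP, whatever the level of its energy; gaps of 1.0 kcal/mol or less are left uncalled; for either member a barrier is the height above the reactant at its lowest located minimum; every barrier below is an electronic energy in the gas phase.

The tert-butyl member's barrier stands at 32.6 kcal/mol and the acetoxymethyl member's at 28.6 kcal/mol at M06-2X/def2-TZVP: the acetoxymethyl member has the lower barrier, by 4.0 kcal/mol.

The tert-butyl member comes to a barrier of 34.4 kcal/mol at ωB97M-V/def2-TZVP, the acetoxymethyl member to one of 30.7 kcal/mol: the acetoxymethyl member has the lower barrier, by 3.7 kcal/mol.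

The change from M06-2X/def2-TZVP to ωB97M-V/def2-TZVP moves the tert-butyl member's barrier by +1.8 kcal/mol and the acetoxymethyl member's by +2.1 kcal/mol; with its sign, as the acetoxymethyl member's barrier less the tert-butyl member's, the gap reads -4.0 kcal/mol and then -3.7 kcal/mol: a move of 0.3 kcal/mol.

Across 397 counted pairs of 293 reactions in this class, 2.1 kcal/mol is the median size of a barrier's move and 0.2 kcal/mol that of a gap's; eight of ten gaps move by 0.4 kcal/mol or less; among the 240 pairs with a called gap at M06-2X/def2-TZVP the order is the same at ωB97M-V/def2-TZVP for 227, the other way round for none and too close to call for 13; the count takes in this pair too.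

With a further pair of the class in view, take the gap at M06-2X/def2-TZVP as the estimate of the gap at ωB97M-V/def2-TZVP, usually to within 0.4 kcal/mol; the barriers themselves move at least twice as far: 2.1 kcal/mol in the median against 0.2 kcal/mol; the 0.4 kcal/mol comes from the spread of the gaps' moves and says nothing of the error of either level.

Worked on this pair: a move of 0.3 kcal/mol, within the allowance of 0.4 kcal/mol; the pair's order holds: the acetoxymethyl member has the lower barrier at M06-2X/def2-TZVP and at ωB97M-V/def2-TZVP.

How often such an estimate holds was counted on some computed cases of the class; for further cases it may hold less often.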